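As drawn, the atoms at the centre of this case carry few groups, and each can be named directly. In `C/[N:3]=[C:1](\C1CCCC1)[N:5]=[N+:8]=[N-:2]`, N3 bears a methyl group. C1 bears a cyclopentyl group, attached through one carbon of that saturated ring. N3 and C1 are joined by a double bond, and C1 also carries an azide group through N5. The azide group is an unbranched chain of three nitrogen atoms, N5, N8 and N2. Its central atom, N8, is drawn with a positive formal charge, and its terminal atom, N2, with a negative one, so the molecule as a whole is neutral. Read along the connections, N3, C1, N5, N8 and N2 make up an open chain with N3 and N2 at its two ends. The methyl group stands on the one end, and the cyclopentyl group stands on the second atom of the chain.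

The reaction is an isomerisation, written in full as `C/[N:3]=[C:1](\C1CCCC1)[N:5]=[N+:8]=[N-:2]>>C[n:3]1[c:1](C2CCCC2)[n:5][n:8][n:2]1`. The new bond N3-N2 forms and joins the two ends of the chain, so a ring closes. In the same step, with the product written in its Kekulé form, N3-C1 and N5-N8 drop to single bonds and C1-N5 rises to a double bond. The product is the tetrazole `C[n:3]1[n:2][n:8][n:5][c:1]1C1CCCC1`. Its ring has five members, four nitrogen atoms and one carbon atom. In this ring, N3 stands between C1 and N2, and C1 stands between N3 and N5. The methyl group remains on N3 and so ends up on a ring nitrogen, next to the ring carbon. The cyclopentyl group remains on C1, which is that ring carbon.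

For this reaction's class there is a card, counted over 34 reactions that we computed ourselves; as drawn, each is an azide-tetrazole ring closure, and each has a path that joins its two ends; all of them start from an N-methylimidoyl azide. At ωB97M-V/def2-TZVP//B3LYP-D3(BJ)/def2-SVP in the gas phase, all energies are electronic; a barrier counts from the minimum at the reactant end of the path. The card's median barrier is 13.8 kcal/mol, and eight of ten of its barriers lie between 13.6 kcal/mol and 14.0 kcal/mol. As an estimate for a member left out, the median of the others has a mean absolute error of 0.2 kcal/mol; for 100% of the members it lies within two kcal/mol. The card's estimate for this reaction, made without it, comes to 13.8 kcal/mol. The calculation gives a barrier of 13.8 kcal/mol. Against the card's middle eight tenths this barrier lies inside the span. The estimate came out exactly right, to the tenth; the card's mean error is 0.2 kcal/mol. At the saddle point, for N3-N2 eight of ten of the card's reactions have 2.18 Å to 2.20 Å, the card estimates 2.19 Å, and the calculation gives 2.18 Å. The saddle point is early, judged by how far the bond changes have come.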